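Start at the reactant end of the path, before any bond has started to change. Two molecules stand there, and the step as drawn is `CC[N-:3]/[N+:6](C)=[N:1]/C.COC(=O)[CH:7]=[CH2:2]>>CC[N:3]1[N:6](C)[N:1](C)[C@@H:7](C(=O)OC)[CH2:2]1`. The step drawn here, read from left to right, is a 1,3-dipolar cycloaddition of an azimine to an alkene.

As a synthetic chemist I read the left-hand molecule along its chain of three nitrogens. N3 carries the ethyl group and the formal negative charge. N6, in the middle, carries a methyl group and the formal positive charge. N1 carries a methyl group and is joined to N6 by the double bond of the drawing. Each of the three nitrogens has one carbon group on it and none has a hydrogen.

The right-hand molecule is methyl acrylate, an alkene with an ester group on one end. C7 is the alkene carbon that bears the ester group and one hydrogen. C2 is the methylene end, with two hydrogens and no other group. C7-C2 is the double bond of that molecule.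

The drawing pairs the ends in one way. N1, with its methyl group, meets C7, with the ester group. N3, with its ethyl group, meets C2, the methylene end. This is a ring-building step, with one new carbon-nitrogen bond at each end of the alkene. N1-C7 forms and N3-C2 forms, and these are the two new bonds. N1-N6 drops to a single bond, and C7-C2 drops to a single bond. N3-N6 is drawn as a single bond on both sides of the arrow.

On the right of the arrow, the three nitrogens and the two alkene carbons make up one five-membered ring. N3 is joined to both N6 and C2, and C7 is joined to both N1 and C2. The formal charges of the left-hand molecule are gone, and every ring atom is neutral as drawn. N3 still carries the ethyl group, and N6 and N1 each still carry a methyl group. C7 still carries the ester group and its one hydrogen, and it is a stereocentre as drawn. C2 keeps its two hydrogens and stands in the ring between C7 and N3.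

At the saddle point the reacting atoms form a ring of five atoms, and the calculation has the shape as endo, with the ester carbonyl group s-cis to the reacting C7-C2 double bond.

How far a bond has come means the share that it has made of its change in Wiberg bond order between the path's two ends; energies are electronic, at B3LYP-D3(BJ)/def2-SVP, in the gas phase, counted from the complex of the two partners. 6.1 kcal/mol up to the saddle point, -23.2 kcal/mol from end to end of the path. The saddle point has N1-C7 at 2.40 Å (bond order 0.23) and N3-C2 at 1.90 Å (bond order 0.52). At the saddle point the two forming bonds have come 35% of their way on the mean; its class, 45 steps computed alike, has a median of 39%, with eight of ten from 35% to 41%: this step lies at the lower edge of that span, within a point of its end. Halved at the median of their reaction energies, -26.9 kcal/mol, these steps show a median of 38% at the saddle points of the more downhill half and of 40% in the other half: in this class the bonds have come less far at the saddle points of the more downhill steps; this step is of the less downhill half. From class to class: of the 87 classes computed alike, the third whose median reaction energies are the most downhill (-107.9 kcal/mol to -31.5 kcal/mol) has its classes' saddle points at a median of 27%, the middle third 39%, the third at the uphill end (-9.5 kcal/mol to +39.7 kcal/mol) 51%; this step's class, at -26.9 kcal/mol, is of the middle third; for related steps textbooks know this direction, the more downhill the earlier the saddle point, as the Hammond postulate. Eight of ten or more of the steps of this step's class keep within 4 points of its median; allow for as much on a next step of the class; less far the more downhill that next step is.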